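`COC(=O)[C:1](C(=O)OC)([CH3:9])[O:3][C:6](SC)=[S:7]`

Start with what you can read off the drawing: C1 carries two methyl ester groups, the methyl carbon C9 and the oxygen O3, and O3 is joined to C6, which bears a methylthio group and a double bond to S7: `COC(=O)[C:1](C(=O)OC)([CH3:9])[O:3][C:6](SC)=[S:7]>>COC(=O)[C:1](C(=O)OC)=[CH2:9].CS[C:6](=[O:3])[SH:7]`.

The step drawn here, read from left to right, is a Chugaev elimination.

What do you have on the left? One molecule, `COC(=O)[C:1]([CH3:9])([O:3][C:6](=[S:7])SC)C(=O)OC`, in which C9 bears three hydrogens, H9 among them, and a chain of atoms runs from C9 through C1, O3 and C6 to S7. And on the right? Two molecules. One of them, `[CH2:9]=[C:1](C(=O)OC)C(=O)OC`, is an alkene with both ester groups on C1 and a methylene end at C9. The other, `CS[C:6](=[O:3])[SH:7]`, has C6 bearing the methylthio group, a double bond to O3 and a single bond to S7, and S7 carries the former H9.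

Which bond is new on the product side? H9-S7 forms. Which bonds are gone? H9-C9 breaks, and C1-O3 breaks. H9 passes from C9 to S7, and O3 leaves C1 and keeps its link to C6. What becomes of the bonds in between? C9-C1 rises to a double bond. O3-C6 rises to a double bond. C6-S7 drops to a single bond. Which atoms make up the ring of six at the transition state? They are C1, C9, H9, S7, C6 and O3.

By reaction energy is meant the difference between the separate, relaxed molecules of the two sides; electronic energies in the gas phase are used throughout; the two levels differ in how the energy is computed, not in the structures: the geometries are those of B3LYP-D3(BJ)/def2-SVP.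

From B3LYP-D3(BJ)/def2-SVP to B3LYP-D3(BJ)/def2-TZVP this step's reaction energy goes from 12.4 kcal/mol to 5.0 kcal/mol: the reaction energy shifts by -7.4 kcal/mol.

For this class (148 counted steps), the shift has a median of -5.9 kcal/mol, eight of ten from -7.3 kcal/mol to -5.0 kcal/mol; among those counted, this step lies under that span.

On a further step of the class, take 5.9 kcal/mol off the value at B3LYP-D3(BJ)/def2-SVP, and the result estimates that step's reaction energy at B3LYP-D3(BJ)/def2-TZVP, with a margin of 1.4 kcal/mol (how far that span reaches from its median); what the margin covers is the shift's spread among the counted steps, not the error of either level.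

For this step the rule yields 12.4 kcal/mol less 5.9 kcal/mol, that is 6.5 kcal/mol; the calculation at B3LYP-D3(BJ)/def2-TZVP has 5.0 kcal/mol; the difference, 1.5 kcal/mol, is outside the margin.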